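Let us put the step on the board and look at it for a while: `CC[N:7]=[N+:2]=[N-:5].C[C:6]#[C:1]c1ccccn1>>CC[n:7]1[n:2][n:5][c:6](C)[c:1]1-c1ccccn1`.

The forecaster's first thought was that this alkyne should count as internal and unactivated. As drawn, from left to right, this step is a 1,3-dipolar cycloaddition of an azide to an alkyne. Partner A is `CC[N:7]=[N+:2]=[N-:5]`, which bears N2, N5 and N7, and partner B is `C[C:6]#[C:1]c1ccccn1`, which bears C1 and C6.

Let us read the drawing before going on. N7 carries the ethyl group, N5 is the terminal nitrogen, and N2 stands between them. C6 carries the methyl group, and C1 carries the pyridine ring, joined through the ring carbon next to the ring nitrogen. Two bonds form, N7-C1 and N5-C6. The product, as drawn, holds a five-membered ring of three adjacent nitrogens and two carbons, and the pyridine ring stays on as a substituent.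

Now we follow the forecaster's reasoning from these structures, beginning with the height of the climb. The forecaster reasoned that the methyl group on C6 would be a weak donor and that the pyridine ring on C1 would be a mild acceptor. It inferred that neither partner would be strongly polarized. The frontier orbital gaps should then be large on both sides, the forecaster argued. It also expected the methyl group to add something to the barrier. From these points the forecaster arrived at a figure for the barrier, and we keep that figure for its proper place further down the board.

Next comes the geometry of the saddle point. The forecaster pictured both forming bonds as still long. It reasoned, mistakenly, that the pyridine ring should withdraw density from C1 and make it the more electrophilic carbon; an acceptor ring in fact makes the far carbon, C6, the more electrophilic one. The forecaster expected N7 to be the more nucleophilic nitrogen and to pair with C1. N7-C1 should therefore be the shorter of the two forming bonds, the forecaster concluded. Following the same mistaken ranking of the two carbons, it expected N5-C6 to be the longer bond, supposing that the methyl group should make C6 less electrophilic.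

The last question is where the saddle point should lie along the path. The forecaster reasoned that closing the ring from a linear azide and an alkyne should release a great deal of energy. It argued that the transition state should then come well before the product, with the new bonds still far from their final lengths. It concluded that the position would be early.

Now we turn to the calculation, one question at a time, and we start at the pyridine-bearing carbon. The optimised saddle point has N7-C1 measuring 2.22 Å at the transition state. The forecast of 2.15 Å for N7-C1 came out 0.07 Å too short, which counts as a hit.

Moving across to the methyl-bearing carbon, the same structure has N5-C6 measuring 2.16 Å. The forecast of 2.25 Å for N5-C6 came out 0.09 Å too long, which counts as a hit. Side by side on the board, N5-C6 at the transition state, 2.16 Å, is shorter than N7-C1, 2.22 Å. The forecast that N7-C1 would be the shorter of the two did not hold. For scale, we write next to them N7-C1 measuring 1.37 Å at the product end of the path and N5-C6 measuring 1.36 Å.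

Lengths are one ruler, and now we pick up a second. Charges are IAO charges and bond orders are Wiberg bond orders in the IAO basis, at B3LYP-D3(BJ)/def2-SVP. The forming bonds carry an N7-C1 bond order of 0.26 at the transition state and an N5-C6 bond order of 0.30. Inside the two partners we find an N2-N5 bond order of 2.09 and a C1-C6 bond order of 2.42. On the progress of the forming bonds, N7-C1 has made 21% of its change in bond order, and N5-C6 has made 22% of its change in bond order. At the transition state, N5-C6 and N7-C1 are about equally far along.

As to the position of the saddle point, the blind forecast that the transition state would be early holds: the saddle point is early. The path has a single stage.

That leaves the energies, and we should fix our convention before writing any of them down. Unless something else is named, an energy here is an electronic energy at ωB97M-V/def2-TZVP on geometries from B3LYP-D3(BJ)/def2-SVP in the gas phase, and a barrier is counted from the separated molecules. Taking the two ends of the step, the calculation has a reaction energy in electronic energy between the separate, relaxed molecules of the two sides at ωB97M-V/def2-TZVP//B3LYP-D3(BJ)/def2-SVP in the gas phase that comes to -76.8 kcal/mol.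

What does it cost to bring the partners into the shape of the saddle point? The electronic distortion energy of partner A at B3LYP-D3(BJ)/def2-SVP in the gas phase, 18.0 kcal/mol, is larger than that of partner B, 11.0 kcal/mol. The 18.0 kcal/mol of electronic energy to distort partner A, the 11.0 kcal/mol of electronic energy to distort partner B and the electronic interaction energy of -16.9 kcal/mol between them add up to the barrier of 12.1 kcal/mol in electronic energy above the separated molecules at B3LYP-D3(BJ)/def2-SVP in the gas phase.

One figure remains for the board. The calculation gives an 18.4 kcal/mol barrier in electronic energy above the separated molecules at ωB97M-V/def2-TZVP//B3LYP-D3(BJ)/def2-SVP in the gas phase. The blind forecast of 27.0 kcal/mol for the barrier in electronic energy above the separated molecules at ωB97M-V/def2-TZVP//B3LYP-D3(BJ)/def2-SVP in the gas phase came out 8.6 kcal/mol too high.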